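`C[S@:5](=[O:9])[S:7][CH2:2]c1ccccc1Cl`

Five atoms make up the ring in which the bonds change: C2, S7, S5, O9 and H2. Here is the reaction as drawn: `C[S@:5](=[O:9])[S:7][CH2:2]c1ccccc1Cl>>C[S:5][OH:9].Clc1ccccc1[CH:2]=[S:7]`. The step drawn here, read from left to right, is a syn elimination of a thiosulfinate over five centres, giving a thiocarbonyl compound and a sulfenic acid.

I read this the way I read any scheme, starting with the reactant, `C[S@:5](=[O:9])[S:7][CH2:2]c1ccccc1Cl`. S5 carries a methyl group, a double bond to O9 and a single bond to S7. S7 is joined to C2, and C2 carries the chlorophenyl ring and two hydrogens, one of them H2. Walking round the ring from C2, you pass S7, then S5, then O9, and H2 closes the loop by reaching across from C2 to O9.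

Now the bookkeeping. The H2-O9 bond forms, H2-C2 breaks and S7-S5 breaks. That makes one new bond and two lost ones. On top of those, C2-S7 rises to a double bond and S5-O9 drops to a single bond. Two molecules come out: `C[S:5][OH:9]`, where O9 holds the former H2 and S5 keeps its methyl group, and `[S:7]=[CH:2]c1ccccc1Cl`, where C2 keeps the chlorophenyl ring and its other hydrogen. What the drawing leaves open is the route between these structures and the height of that route.

Bond orders are Wiberg bond orders in the IAO basis and charges are IAO charges. Unless something else is named, an energy here is an electronic energy at B3LYP-D3(BJ)/def2-SVP in the gas phase, and a barrier is counted from the minimum at the reactant end of the path. In the calculation, the path runs in one stage.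

Where does the transition state lie? The transition state lies at 44% of the stretch of the path in which the bonds change. The atoms to watch there are H2, C2, O9, S7 and S5. 44% of the way along the stretch of the path in which the bonds change the electronic energy at B3LYP-D3(BJ)/def2-SVP in the gas phase lies 13.1 kcal/mol above the minimum at the reactant end of the path; H2-O9 measures 1.24 Å (bond order 0.44), H2-C2 measures 1.37 Å (0.44), S7-S5 measures 2.54 Å (0.45).

For anyone planning around this step, the height of that point is the figure to note. The calculation finds a barrier above the minimum at the reactant end of the path, in electronic energy at B3LYP-D3(BJ)/def2-SVP in the gas phase that comes to 13.1 kcal/mol. Beside it stands a barrier above the minimum at the reactant end of the path, in electronic energy at ωB97M-V/def2-TZVP//B3LYP-D3(BJ)/def2-SVP in the gas phase that comes to 24.3 kcal/mol.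

How far have the three forming and breaking bonds come at the transition state? At the transition state the three forming and breaking bonds stand, on average, at 50% of their change in bond order; under 40% counts as early and over 60% as late, so it is central; the per cent of the stretch measures something else, the place on the way.

Do H2-C2 and H2-O9 change one after the other, or as a pair? Along the path H2-C2 and H2-O9 change together. And which of these two has come further at the transition state? At the transition state, H2-C2 and H2-O9 are about equally far along.

Now look once more at H2, C2, O9, S7 and S5. 96% of the way along the stretch of the path in which the bonds change the electronic energy at B3LYP-D3(BJ)/def2-SVP in the gas phase lies 4.3 kcal/mol above the minimum at the reactant end of the path; H2-O9 measures 0.99 Å (bond order 0.79), H2-C2 measures 1.95 Å (0.07), S7-S5 measures 2.82 Å (0.18). The whole step carries a reaction energy between the minima at the two ends of the path, in electronic energy at B3LYP-D3(BJ)/def2-SVP in the gas phase that comes to 3.3 kcal/mol. Oxidised sulfur needs a larger basis than def2-SVP. On the same geometries the more reliable ωB97M-V/def2-TZVP gives this step a reaction energy of +15.3 kcal/mol.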